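On `CC/[CH:6]=[N+:4](/C)[CH2-:9]` an ethyl group sits on C6, a methyl group sits on N4, and C9 carries only hydrogens. On the alkene `C/[CH:2]=[CH:3]/CO` a methyl group sits on C2 and a hydroxymethyl group sits on C3. In `C/[CH:2]=[CH:3]/C` C3 carries a methyl group in its place. Drawn in full, the two reactions are `CC/[CH:6]=[N+:4](/C)[CH2-:9].C/[CH:2]=[CH:3]/CO>>CC[C@H:6]1[N:4](C)[CH2:9][C@@H:3](CO)[C@@H:2]1C` and `CC/[CH:6]=[N+:4](/C)[CH2-:9].C/[CH:2]=[CH:3]/C>>CC[C@H:6]1[N:4](C)[CH2:9][C@@H:3](C)[C@@H:2]1C`. C6-C2 forms and C9-C3 forms, and a ring of five atoms closes with N4 in it. C2-C3 drops to a single bond, and so does C6-N4. The varied group stands on C3, an atom that gains a bond.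

What should this one change do to the barrier? The forecaster reasoned that the alkene would act as the electron-poor partner. It reasoned that a hydroxymethyl group would pull density out of the alkene by induction, and that this would improve the orbital match. The forecaster judged a second effect to weigh more. It expected the hydroxyl hydrogen to reach toward the electron-rich end of the other molecule at the transition state. The methyl group would offer nothing comparable. The forecaster expected the hydroxymethyl member to have the lower barrier, and it guessed a definite size for the gap.

Unless something else is named, an energy here is an electronic energy at ωB97M-V/def2-TZVP on geometries from B3LYP-D3(BJ)/def2-SVP in the gas phase and a barrier is counted from the separated molecules. On the order of the two barriers, the blind forecast that the hydroxymethyl member would have the lower barrier holds: the barrier in electronic energy above the separated molecules at ωB97M-V/def2-TZVP//B3LYP-D3(BJ)/def2-SVP in the gas phase for the hydroxymethyl member, 1.9 kcal/mol, is lower than that for the methyl member, 5.0 kcal/mol. The blind forecast of 2.0 kcal/mol for the gap by which the hydroxymethyl member would lie below the other, both barriers taken in electronic energy above the separated molecules at ωB97M-V/def2-TZVP//B3LYP-D3(BJ)/def2-SVP in the gas phase, came out 1.1 kcal/mol too small, which counts as a hit. In the calculation, the barrier in electronic energy above the separated molecules at ωB97M-V/def2-TZVP//B3LYP-D3(BJ)/def2-SVP in the gas phase of the methyl member lies 3.1 kcal/mol above that of the hydroxymethyl member.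

How do the transition states look, beginning at the changed carbon? By bond order is meant the Wiberg bond order in the IAO basis, by charge the IAO charge, at B3LYP-D3(BJ)/def2-SVP. The new bond that reaches C3 is C9-C3, and the other new bond is C6-C2. C6-C2 at the transition state of the hydroxymethyl member, 2.46 Å, is shorter than C9-C3, 2.50 Å, and C9-C3 at the transition state of the methyl member, 2.49 Å, is longer than C6-C2, 2.44 Å.

How far has each bond come? C6-C2 and C9-C3 are about equally far along at the transition state of the hydroxymethyl member, and C9-C3 and C6-C2 are about equally far along at the transition state of the methyl member. For the position on the path, the transition state is early in both members. Set beside each other, the two members are about the same in the C6-C2 distance, the C9-C3 distance, the charge on C6, the charge on C9 and the charge on C2, all at the transition state.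

What charge sits on C3, the carbon that bears the varied group? The charge on C3 at the transition state of the methyl member, -0.16 e, is more positive than that at the transition state of the hydroxymethyl member, -0.19 e.

Where does the step end? The closed rings are `CC[C@@H]1[C@@H](C)[C@H](CO)CN1C` and `CC[C@@H]1[C@@H](C)[C@H](C)CN1C`. The reaction energy in electronic energy between the separate, relaxed molecules of the two sides at ωB97M-V/def2-TZVP//B3LYP-D3(BJ)/def2-SVP in the gas phase for the hydroxymethyl member, -75.4 kcal/mol, is lower than that for the methyl member, -70.2 kcal/mol.

What do the barriers look like with the energies taken from the geometry method itself? The barrier in electronic energy above the separated molecules at B3LYP-D3(BJ)/def2-SVP in the gas phase for the methyl member, 1.3 kcal/mol, is higher than that for the hydroxymethyl member, -1.1 kcal/mol.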